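Bonds to keep straight in `C/C(c1ccncc1)=[C:6]1\[CH2:5][C:3](=O)[O:4]1>>CC(c1ccncc1)=[C:6]=[CH2:5].O=[C:3]=[O:4]`: C5-C3 breaks and O4-C6 breaks.

The step drawn here, read from left to right, is a loss of carbon dioxide from a 4-alkylidene beta-lactone to an allene.

The left side is one molecule, a lactone whose four-membered ring holds three carbons and one oxygen. The right side is two molecules, the allene and carbon dioxide. C5 is a methylene carbon with two hydrogens on it. C3 is the carbonyl carbon of the lactone, and it carries an unlabelled oxygen through a double bond. O4 is the ring oxygen, drawn with single bonds to C3 and C6. C6 carries an exocyclic double bond to an unlabelled carbon, and that carbon bears a methyl group and a pyridine ring, attached through the ring position opposite the nitrogen.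

Loss of C5-C3 parts the methylene carbon from the carbonyl carbon. Loss of O4-C6 parts the ring oxygen from the alkene carbon. The fragment with C3 holds O4 and the carbonyl oxygen, and it is the carbon dioxide of the right side; in it, C3-O4 rises to a double bond. In the other fragment, C5-C6 rises to a double bond. C5 is then the methylene end of the allene, and C6 is its middle carbon. No two atoms that are apart on the left are joined on the right.

Everything here is at B3LYP-D3(BJ)/def2-SVP in the gas phase, the geometries and harmonic frequencies too; each reaction energy is the difference between the separate, relaxed molecules of the two sides: what the product side has, less what the reactant side has; throughout this class one molecule becomes two; each species counts as an ideal gas at 1 atm, 298.15 K.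

The electronic reaction energy of this step, 0.5 kcal/mol, becomes -13.7 kcal/mol in free energy: the correction amounts to -14.2 kcal/mol.

By itself the entropy term is -12.0 kcal/mol: each of the two products has translation and rotation of its own, where the one reactant had a single share; beside the entropy term stands -2.2 kcal/mol of zero-point energy and thermal enthalpy.

Taking every class together, over 8,144 computed steps in which one molecule becomes two, none larger than 24 non-hydrogen atoms, -15.1 kcal/mol is the median correction, and from -17.1 kcal/mol to -13.3 kcal/mol lie four in five; for a step whose class is not counted, that gives: electronic reaction energy less 15.1 kcal/mol, margin 2.0 kcal/mol. That margin comes from the steps counted, most of which lose a small molecule, and does not hold for every class: many steps that split a molecule take off about 18 kcal/mol.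

In this one class 60 steps are counted: median correction -14.1 kcal/mol, four fifths of them between -14.3 kcal/mol and -13.6 kcal/mol; this step's own correction lies inside that range.

To estimate the reaction energy in free energy of a further step of this class, take 14.1 kcal/mol off its electronic reaction energy and allow 0.5 kcal/mol, that range's farthest reach from its median; the two margins come from how far the corrections scatter; the error of the level itself is in neither.

On this step, by the count of molecules alone, 0.5 kcal/mol less 15.1 kcal/mol gives -14.6 kcal/mol, 0.9 kcal/mol from the computed -13.7 kcal/mol: inside the count's margin of 2.0 kcal/mol.

The class's rule, worked likewise: 0.5 kcal/mol less 14.1 kcal/mol gives -13.6 kcal/mol, 0.1 kcal/mol from the computed -13.7 kcal/mol, inside the class's margin of 0.5 kcal/mol; on this step the class's rule is the closer of the two.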